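Notes to self on `Fc1cc(F)cc([C:7]([CH2:8][O:2][CH:4]=[CH2:1])=[CH2:5])c1>>Fc1cc(F)cc([C:7](=[CH2:8])[CH2:5][CH2:1][CH:4]=[O:2])c1`, boat path. On seeing the structures, the forecaster thought of a sigmatropic shift of an allyl vinyl ether running through a cyclic array of six atoms, and it expected no intermediate along the way.

What the drawings show. In `[CH2:1]=[CH:4][O:2][CH2:8][C:7](=[CH2:5])c1cc(F)cc(F)c1` the oxygen O2 links the vinyl carbon C4 to the methylene C8. C7 carries the difluorophenyl ring and the terminal methylene C5. On the way to `[CH2:8]=[C:7]([CH2:5][CH2:1][CH:4]=[O:2])c1cc(F)cc(F)c1`, C1-C5 forms and O2-C8 breaks. C4-O2 rises to a double bond, giving the aldehyde, and C8-C7 rises to a double bond as well. C1-C4 drops to a single bond, and C7-C5 drops to a single bond. The reacting atoms form a ring of six atoms at the saddle point, in the boat shape.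

The forecast on the barrier went like this. The forecaster reasoned that a boat should cost extra over a chair because of eclipsing along the forming and breaking bonds. It expected the aryl group on C7 to take some of that back by stabilising the developing allylic delocalisation, though that reason is probably mistaken, since C7 is the middle carbon of the allyl unit, where an aryl group is only cross-conjugated. The forecaster judged that the two fluorines would weaken this supposed help only slightly.

On geometry, the forecaster pictured the breaking carbon-oxygen bond as clearly stretched, and it expected the forming carbon-carbon bond to be still long. The forecaster concluded that a stretched breaking bond and a partly made new bond should place the saddle point near the middle of the path, so its guess was central.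

Now the calculation, geometry to begin with. The optimised saddle point has a single imaginary frequency of 467i cm-1. Its new carbon-carbon contact shows up as C1-C5 measuring 2.36 Å at the transition state. For this distance, the forecast of 2.25 Å for C1-C5 came out 0.11 Å too short, which counts as a hit. For reference, the finished bond is C1-C5 measuring 1.54 Å at the product end of the path. The ether bond starts as O2-C8 measuring 1.42 Å at the reactant end of the path, and the saddle point has O2-C8 measuring 1.91 Å at the transition state. The forecast of 2.00 Å for O2-C8 came out 0.09 Å too long, which counts as a hit.

Next question: what does the climb cost? Convention for my energies: the level is ωB97X-D/def2-TZVP//B3LYP-D3(BJ)/def2-SVP in the gas phase and the energies are given in electronic energy, unless something else is named; a barrier is counted from the minimum at the reactant end of the path. The functionals spread out: on the geometries optimised at B3LYP-D3(BJ)/def2-SVP, the saddle point's and those of the minima on both sides, the barrier in electronic energy above the minimum at the reactant end of the path in the gas phase comes to 30.6 kcal/mol at B3LYP-D3(BJ)/def2-SVP, 28.8 kcal/mol at B3LYP-D3(BJ)/def2-TZVP, 33.2 kcal/mol at PBE0-D3(BJ)/def2-SVP, 31.5 kcal/mol at PBE0-D3(BJ)/def2-TZVP and 35.6 kcal/mol at ωB97X-D/def2-TZVP. As to the height, the blind forecast of 33.0 kcal/mol for the barrier in electronic energy above the minimum at the reactant end of the path at ωB97X-D/def2-TZVP//B3LYP-D3(BJ)/def2-SVP in the gas phase came out 2.6 kcal/mol too low. The step ends with a -18.2 kcal/mol reaction energy in electronic energy between the minima at the two ends of the path at ωB97X-D/def2-TZVP//B3LYP-D3(BJ)/def2-SVP in the gas phase.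

Last question: how far along are the bonds at the saddle point? Definitions: the charges are IAO charges and the bond orders are of Wiberg's kind, in the IAO basis, at B3LYP-D3(BJ)/def2-SVP. In the calculation, C1-C5 stands at 32% of its change in bond order at the transition state, while O2-C8 stands at 53% of its change in bond order. Averaged, the two forming and breaking bonds have made 43% of their change in bond order on average. Where that places the saddle point on the path: the blind forecast that the transition state would be central holds: this is a central transition state.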